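`COc1ccc([N:6]=[N+:4]=[N-:9])cc1.C1[CH:3]=[CH:7]1`

N6 of the azide carries an aryl ring with a methoxy group para to it, while C3 and C7 of the alkene each carry one hydrogen and share a methylene carbon: `COc1ccc([N:6]=[N+:4]=[N-:9])cc1.C1[CH:3]=[CH:7]1>>COc1ccc([N:6]2[N:4]=[N:9][C@H:7]3C[C@@H:3]23)cc1`.

The step drawn here, read from left to right, is a 1,3-dipolar cycloaddition of an azide to an alkene.

On the left stand two molecules. The aryl azide has a chain of three nitrogens, N6, N4 and N9, with a formal plus on N4 and a formal minus on N9. Cyclopropene is a ring of three carbons, C3, C7 and the methylene carbon, with the double bond between C3 and C7. On the right stands one molecule, a fused bicyclic. Two bonds are new: N6-C3 forms at the aryl-bearing end of the azide, and N9-C7 forms at its terminal nitrogen. N6-N4 drops to a single bond, and C3-C7 drops to a single bond. The product carries no formal charges. Its five-membered ring runs N6, N4, N9, C7, C3, and its three-membered ring shares the C3-C7 edge. N6 ends up with three single bonds: to the aryl ring, to N4 and to C3. C3 and C7 are drawn as stereocentres in the product.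

The comparison is of electronic energies in the gas phase; reaction energies are differences between the separate, relaxed molecules of the two sides; only the level of the energy changes: the geometries are those of B3LYP-D3(BJ)/def2-SVP. For this step the calculation gives a reaction energy of -48.0 kcal/mol at B3LYP/def2-SVP and of -53.7 kcal/mol at B3LYP-D3(BJ)/def2-SVP: a shift of -5.7 kcal/mol. Within the class, over 636 counted steps, the median shift is -7.5 kcal/mol, with eight of ten between -9.2 kcal/mol and -6.0 kcal/mol; this step, one of those counted, lies over that span. On a further step of the class, the reaction energy at B3LYP-D3(BJ)/def2-SVP is estimated as the one at B3LYP/def2-SVP less 7.5 kcal/mol; the margin is 1.7 kcal/mol, that span's farthest reach from its median; the margin tells how well the one level can stand in for the other in this class, not how accurate either is. On this step: -48.0 kcal/mol less 7.5 kcal/mol gives -55.5 kcal/mol, against -53.7 kcal/mol at B3LYP-D3(BJ)/def2-SVP; the difference, 1.8 kcal/mol, is outside the margin.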